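Note to self: start from the drawing. In `[CH2:8]=[C:6](C)[C:9](=[N+:7]=[N-:4])c1ccc(F)cc1` the diazo carbon C9 bears a para-fluorophenyl ring and is bonded to C6, and C6 bears a methyl group and a double bond to the terminal methylene carbon C8. The diazo unit runs from C9 through N7 to N4, with a formal plus charge on N7 and a formal minus charge on the end nitrogen N4. The whole step as drawn: `C[C:6](=[CH2:8])[C:9](c1ccc(F)cc1)=[N+:7]=[N-:4]>>C[C:6]1=[C:9](c2ccc(F)cc2)[N:7]=[N:4][CH2:8]1`. As drawn, from left to right, this step is a 1,5-electrocyclisation of a vinyldiazo compound to a 3H-pyrazole. Only one bond is new: C8-N4 forms, joining the methylene end of the vinyl group to the end nitrogen of the diazo unit. C8-C6 drops to a single bond. C6-C9 rises to a double bond, and C9-N7 drops to a single bond. The product `C[C:6]1=[C:9](c2ccc(F)cc2)[N:7]=[N:4][CH2:8]1` has a five-membered ring of C6, C9, N7, N4 and C8 with both formal charges gone; C8 is now a ring methylene bonded to N4, and the two nitrogens carry no substituent.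

In this class one molecule passes through the saddle point; level, geometries and harmonic frequencies: B3LYP-D3(BJ)/def2-SVP, gas phase; both barriers count from the reactant at its lowest located minimum. The energy that vibrations keep at absolute zero, the zero-point energy, differs between starting point and saddle point: that difference is added to the electronic barrier. This step's barrier is 23.8 kcal/mol in electronic energy and 23.0 kcal/mol with zero-point energy: a correction of -0.8 kcal/mol. Over 74 counted steps of the class: a median correction of -1.0 kcal/mol, -1.2 kcal/mol to -0.8 kcal/mol for four in five; this step's correction lies at the upper end of that range. For a further step of the class: its electronic barrier less 1.0 kcal/mol, margin 0.2 kcal/mol: enough in at least four of five counted steps. Here: 23.8 kcal/mol less 1.0 kcal/mol leaves 22.8 kcal/mol, against 23.0 kcal/mol computed: 0.2 kcal/mol apart, inside the margin.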